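`C[Si](C)(C)C[C:4]1=[C:8](C#N)[C:2](=[O:9])[C:7](=[O:6])[O:1]1>>C[Si](C)(C)C[C:4]([C:8](C#N)=[C:2]=[O:9])=[O:1].[C-:7]#[O+:6]`

`CCC[C:4]1=[C:8](C#N)[C:2](=[O:9])[C:7](=[O:6])[O:1]1>>CCC[C:4]([C:8](C#N)=[C:2]=[O:9])=[O:1].[C-:7]#[O+:6]`

Taken from left to right as drawn, each of the two reactions is a loss of carbon monoxide from a furan-2,3-dione to an alpha-oxoketene.

One group is all that changes between the two structures: the (trimethylsilyl)methyl member has a (trimethylsilyl)methyl group on C4, and the propyl member has a propyl group there. In each member the left-hand side is a single molecule, a five-membered ring made up of O1, C4, C8, C2 and C7, with a double bond between C4 and C8 and a carbonyl oxygen on each of C2 and C7. The right-hand side holds two molecules: carbon monoxide, made of C7 and O6, and an open chain in which C4 is a ketone carbon bearing O1, and C8 is joined to the ketene unit of C2 and O9. Two bonds are gone on the right-hand side, O1-C7 and C2-C7. No pair of atoms is bonded there that was unbonded on the left. O1-C4 rises to a double bond, C2-C8 rises to a double bond and C7-O6 rises to a triple bond, while C8-C4 drops to a single bond. On both sides the changed group sits directly on C4, one of the atoms whose bonds change. On the left-hand side C4 is also next to O1, one end of a bond that breaks.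

Neither the kind of energy nor the medium changes: each number is an electronic reaction energy in the gas phase; either member's reaction energy is a difference between the separate, relaxed molecules of the two sides: right-hand side less left-hand side; the structures of reactants and products were optimised once, at B3LYP-D3(BJ)/def2-SVP, and both levels use them; two reaction energies within 1.0 kcal/mol of each other are too close to call; otherwise the more negative one is named as the lower.

The reaction energies at B3LYP-D3(BJ)/def2-SVP are 24.8 kcal/mol (the (trimethylsilyl)methyl member) and 23.2 kcal/mol (the propyl member): a difference of 1.6 kcal/mol, and the propyl member lies lower.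

The (trimethylsilyl)methyl member's reaction energy at ωB97M-V/def2-TZVP amounts to 16.6 kcal/mol, the propyl member's to 15.4 kcal/mol; the difference comes to 1.2 kcal/mol, and the lower value belongs to the propyl member.

On paper, the propyl member's reaction forwards and the (trimethylsilyl)methyl member's backwards add up to an exchange, whose energy is the propyl member's reaction energy less the (trimethylsilyl)methyl member's.

On going from B3LYP-D3(BJ)/def2-SVP to ωB97M-V/def2-TZVP the reaction energy of the (trimethylsilyl)methyl member shifts by -8.2 kcal/mol, the one of the propyl member by -7.8 kcal/mol; that takes the difference from -1.6 kcal/mol to -1.2 kcal/mol: a change of 0.4 kcal/mol.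

Within the class (391 counted pairs from 284 reactions), a reaction energy shifts by 8.0 kcal/mol in the median, a difference by 0.5 kcal/mol (sizes only); eight in ten differences change by 1.8 kcal/mol at most; a lower member is named at B3LYP-D3(BJ)/def2-SVP in 231 pairs; at ωB97M-V/def2-TZVP that member stays lower in 204, gives way in none, and the call is too close in 27; this pair is one of the pairs counted for the class.

Given a further pair from this class, take the difference as it stands at B3LYP-D3(BJ)/def2-SVP and use that value at ωB97M-V/def2-TZVP: eight pairs out of ten stay within 1.8 kcal/mol; of the 231 ranked pairs the ranking survives in 204; single reaction energies are shifted at least twice as much, 8.0 kcal/mol against 0.5 kcal/mol in the median; the accuracy of either level is not what these counts test.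

Carried over unchanged, this pair's difference would be off by 0.4 kcal/mol, within the 1.8 kcal/mol allowed; the propyl member stays the lower member, at B3LYP-D3(BJ)/def2-SVP and at ωB97M-V/def2-TZVP.

How often such an estimate holds was counted on some computed cases of the class; for further cases it may hold less often.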